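The forecaster of this step saw the structures, the bonds that change, the level and the medium, and no number of the calculation. The reaction as drawn is `F[c:1]1[n:4][n:7][cH:11][n:8][n:5]1.[CH:2]#[CH:10]>>F[C@:1]12[N:4]=[N:7][C@H:11]([N:8]=[N:5]1)[CH:10]=[CH:2]2`. As drawn, from left to right, this step is a Diels-Alder reaction of an azine with an alkyne. Partner A is `F[c:1]1[n:4][n:7][cH:11][n:8][n:5]1`, which bears C1, N4, N5, N7, N8 and C11, and partner B is `[CH:2]#[CH:10]`, which bears C2 and C10.

Partner A is a six-membered ring of four nitrogens and two carbons. Fluorine stands on C1 and hydrogen on C11, and these two carbons face each other across the ring. C1 is joined to N4 and N5, C11 is joined to N7 and N8, and the bonds N4-N7 and N5-N8 complete the two sides. Partner B is a chain of two carbons, each with one hydrogen, linked by a triple bond. Two bonds form, C1-C2 and C11-C10, in the same step. Nothing leaves: the product holds every atom of both reactants. In that product C1 and C11 are linked by three bridges of two atoms each, N4-N7, N5-N8 and C2-C10, and all three are drawn as double bonds.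

The forecaster judged partner A the electrophilic partner and partner B the nucleophilic one. Fluorine on C1 should pull electron density inductively and help the ring accept electrons, but its lone pairs should also feed the ring at that carbon and blunt the electrophilic character of C1. The forecaster concluded that C11-C10 would be the more advanced bond and that C1-C2 would trail it. The forecaster thought partner B sluggish because it bore no activating group; it expected a barrier to match. The forecaster reasoned that two strong new carbon-carbon sigma bonds would make the step strongly exothermic; it concluded that the transition state should come early with both forming bonds still long.

How high is the way up? Here the level is ωB97X-D/def2-TZVP//B3LYP-D3(BJ)/def2-SVP in the gas phase, energies are told in electronic energy and a barrier is measured from the separated molecules, save where something else is named. The saddle point has a single imaginary frequency of 526i cm-1. The ascent to it comes out as a barrier of 19.8 kcal/mol above the separated molecules, in electronic energy at ωB97X-D/def2-TZVP//B3LYP-D3(BJ)/def2-SVP in the gas phase. The blind forecast of 24.0 kcal/mol for the barrier in electronic energy above the separated molecules at ωB97X-D/def2-TZVP//B3LYP-D3(BJ)/def2-SVP in the gas phase was 4.2 kcal/mol too high. The whole step carries a reaction energy that comes to -38.9 kcal/mol between the separate, relaxed molecules of the two sides, in electronic energy at ωB97X-D/def2-TZVP//B3LYP-D3(BJ)/def2-SVP in the gas phase.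

How long are the new bonds at the saddle point? The optimised structure has C1-C2 at 2.15 Å at the transition state. The forecast of 2.30 Å for C1-C2 was 0.15 Å too long, which counts as a hit. The other forming bond stands with C11-C10 at 2.17 Å. The forecast of 2.19 Å for C11-C10 was 0.02 Å too long, which counts as a hit. The finished bonds stand as C1-C2 at 1.48 Å at the product end of the path and C11-C10 at 1.49 Å.

What becomes of the bonds around the ring and in partner B meanwhile? The charges are IAO charges and the bond orders are of Wiberg's kind, in the IAO basis, at B3LYP-D3(BJ)/def2-SVP. The two nitrogen-nitrogen bonds show a bond order of 1.58 for N5-N8 at the transition state and a bond order of 1.58 for N4-N7. Around C1 the ring bonds have a bond order of 1.24 for C1-N5 and a bond order of 1.24 for C1-N4. Around C11 stand a bond order of 1.26 for N8-C11 and a bond order of 1.26 for N7-C11. The link between the two carbons of partner B has a bond order of 2.56 for C2-C10.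

How far have the new bonds come, and do they move as a pair? The forming bonds carry a bond order of 0.31 for C1-C2 and a bond order of 0.32 for C11-C10. C11-C10 and C1-C2 are about equally far along at the transition state. The pair has a synchronicity of 0.99 at the transition state. C1-C2 makes up 52% of the stretching of the two forming bonds in the imaginary mode, and C11-C10 makes up 48% of the stretching of the two forming bonds in the imaginary mode. Along the path the bonds change in one stage, and along the path C11-C10 and C1-C2 change together. On average the two forming bonds stand at 31% of their change in bond order at the transition state. On the place of the saddle point along the path, the blind forecast that the transition state would be early holds: the saddle point is early.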